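Bonds to make and break, read straight off the drawing `[OH+]=C([C:8](Cl)=[CH2:3])[C:6](Cl)=[CH2:5]>>OC1=[C:6](Cl)[CH2:5][CH2:3][C+:8]1Cl`: C3-C5 is the new one, and C3-C8, C6-C5, the carbon-oxygen bond and the bond from the oxygen-bearing carbon to C6 are those whose order changes. The step drawn here, read from left to right, is a Nazarov cyclisation.

Notes for later, going atom by atom. The reactant `[CH2:3]=[C:8](Cl)C(=[OH+])[C:6](=[CH2:5])Cl` is a cation: a central carbon double-bonded to an oxygen that carries a hydrogen and the formal positive charge, with a vinyl arm on each side of that carbon. One arm is C8 with its methylene end C3; the other is C6 with its methylene end C5. The arms are drawn alike. C8 and C6 each bear one chlorine and are each bonded to the central carbon, while C3 and C5 are plain methylene ends with two hydrogens apiece and no other group.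

No bond breaks outright in this step, and no atom leaves. The product is `OC1=[C:6](Cl)[CH2:5][CH2:3][C+:8]1Cl`, an isomer of the reactant, and both sides carry one positive charge overall. C3-C5 forms and joins the two methylene ends, so a ring closes. Counting round it: the hydroxyl-bearing carbon, C6, C5, C3, C8, and back again, which makes five carbons. C3-C8 drops to a single bond. C6-C5 drops to a single bond as well. C3 and C5 are now neighbouring methylene groups inside the ring, each still with its two hydrogens.

Now the other ring atoms as drawn. C6 keeps its chlorine and has a double bond to the hydroxyl-bearing carbon. C8 keeps its chlorine too, and it carries the formal positive charge, which stood on the oxygen in the reactant. The oxygen keeps its hydrogen, so no proton moves in this step; it is a hydroxyl group on the ring carbon between C6 and C8. Each of C8 and C6 has the same three neighbours on both sides of the arrow: the central carbon, a chlorine and its methylene partner. So at the reacting atoms the groups to keep in mind are a chlorine on each of C6 and C8, the oxygen-bearing carbon next to both, and hydrogens alone on C3 and C5.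

How far a bond has come means the share that it has made of its change in Wiberg bond order between the path's two ends; energies are electronic, at B3LYP-D3(BJ)/def2-SVP, in the gas phase, counted from the minimum at the reactant end of the path. 12.0 kcal/mol is the barrier, -24.3 kcal/mol the reaction energy. The saddle point has C3-C5 at 2.29 Å (bond order 0.35). There the forming bond has come 33% of its way; in its class, 134 steps computed alike, the median is 40% and eight of ten lie between 33% and 50%: this step lies at the lower edge of that span, within a point of its end. Halved at the median of their reaction energies, -5.8 kcal/mol, these steps show a median of 36% at the saddle points of the half with the lower reaction energies and of 46% in the other half: in this class the bonds have come less far at the saddle points of the steps with the lower reaction energies; this step is of the half with the lower reaction energies. The 154 classes computed alike, cut in three by their median reaction energies: in the most downhill third (-108.0 kcal/mol to -35.0 kcal/mol) the classes' saddle points lie at a median of 26%, in the middle third at 39%, in the third at the uphill end (-10.0 kcal/mol to +38.3 kcal/mol) at 51%; this step's class, at -5.8 kcal/mol, is of the last third; for related steps textbooks know this direction, the more downhill the earlier the saddle point, as the Hammond postulate. Eight of ten or more of the steps of this step's class keep within 10 points of its median; allow for as much on a next step of the class; less far the lower that next step's reaction energy.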